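Let's begin with what sits on the reacting atoms in `CC(C)C[N:1](Cc1cc(Cl)ccc1C#N)[C@@H]1CCCN(C)C1.C=C[CH2:5][Br:4]>>C=C[CH2:5][N@+:1](Cc1cc(Cl)ccc1C#N)(CC(C)C)[C@@H]1CCCN(C)C1.[Br-:4]`. What does N1 carry in the substrate? It has three carbon groups: an isobutyl group, a benzyl group whose ring bears a chlorine and a cyano group, and a ring carbon. That ring has six atoms, and one of them is a second nitrogen with a methyl group. And C5 in the allyl bromide? It carries Br4 and stands next to a carbon-carbon double bond. On the right-hand side, N1-C5 forms and C5-Br4 breaks, N1 bears a positive charge, and Br4 stands alone as bromide. The step is a substitution of halide by a tertiary amine.

Now, you will hear "the barrier" of this step quoted as several numbers. Which kind of energy is meant, and counted from where? Let's fix a convention: energies are gas-phase electronic energy, counted from the separated molecules, unless said otherwise. The neural network potential OrbMol v2 gave structures and energies. How high is the saddle point, then? The calculation yields a barrier that comes to 26.7 kcal/mol above the separate molecules, in electronic energy. A single starting conformer underlies the barrier.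

What happens when you turn to free energy? Here the soft vibrations need care. The treatment of low modes after Grimme gives each vibration an entropy between that of a harmonic oscillator and that of a free rotor, nearer the rotor the softer the vibration, while zero-point energy and enthalpy stay harmonic. The barrier from the separate molecules grows by 16.9 kcal/mol when free energy (low modes treated after Grimme, at 298 K and 1 atm) is used instead of electronic energy. In free energy you now have a barrier that comes to 43.6 kcal/mol above the separate molecules, in free energy.

And the zero of the count? Two partners offer you two choices, apart or together. From the partners' complex the electronic barrier is 7.0 kcal/mol higher than from the isolated molecules. In electronic energy, this saddle point carries a barrier that comes to 33.7 kcal/mol above the partners' complex, in electronic energy. In free energy, it carries a barrier that comes to 36.4 kcal/mol above the two partners' complex, in free energy. The potential mimics ωB97M-V/def2-TZVPD.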